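`F[C:9]F.FC(F)(F)[C:7]#[C:3]c1ccccc1`

Notes on the carbene step. C9 carries two fluorines and has no other substituent. C7 carries the trifluoromethyl group and C3 the phenyl ring, and C7 and C3 are joined by a triple bond. As drawn: `F[C:9]F.FC(F)(F)[C:7]#[C:3]c1ccccc1>>FC(F)(F)[C:7]1=[C:3](c2ccccc2)[C:9]1(F)F`. As drawn, from left to right, this step is an addition of a singlet carbene to an alkyne (a cyclopropene forms). Two bonds form, C9-C7 and C9-C3, and C7-C3 drops to a double bond. The drawn product holds a three-membered ring.

The forecaster pictured the empty orbital of the carbene reaching for the pi electrons of one alkyne carbon. It reasoned, probably mistakenly, that the trifluoromethyl group would leave C7 electron-poor; in the usual picture C3 is the more electron-poor carbon of this triple bond. The forecaster argued that an electrophilic carbene would attack C3 because the phenyl ring could stabilise cationic character there, but this was a mistake: attack at C3 would put that character on C7. It concluded that C9-C3 would change before C9-C7. The forecaster thought that the two fluorines would stabilise the free carbene and that the trifluoromethyl group would deactivate the pi system. Both should add to the barrier. The forecaster expected an early transition state because the formation of two new sigma bonds should be strongly exothermic. The path should run in one concerted stage, with a single transition state and no intermediate.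

Now the path. Barriers are counted from the complex of the two partners; unless something else is named they are given in electronic energy, in the gas phase, at B3LYP-D3(BJ)/def2-SVP. Bond orders are Wiberg bond orders in the IAO basis.

Where does the transition state lie? The transition state lies at 26% of the stretch of the path in which the bonds change. Look at C9-C7 and C9-C3: 25% into the stretch of the path in which the bonds change, the electronic energy at B3LYP-D3(BJ)/def2-SVP in the gas phase stands at 3.9 kcal/mol above the complex of the two partners; C9-C7 is 2.15 Å long (bond order 0.27), C9-C3 is 2.70 Å long (0.18).

How high is this saddle? Computed, the climb comes out as a 7.9 kcal/mol barrier in electronic energy above the complex of the two partners at ωB97M-V/def2-TZVP//B3LYP-D3(BJ)/def2-SVP in the gas phase. The path's own energies give a 3.9 kcal/mol barrier in electronic energy above the complex of the two partners at B3LYP-D3(BJ)/def2-SVP in the gas phase. The blind forecast of 12.0 kcal/mol for the barrier in electronic energy above the complex of the two partners at B3LYP-D3(BJ)/def2-SVP in the gas phase was 8.1 kcal/mol too high. As to position, the blind forecast that the transition state would be early holds: judged by how far the bond changes have come at the transition state, 22% on average (under 40% early, over 60% late), the transition state is early; the per cent of the stretch says where it lies on the way, which is another measure. The blind forecast that the path would run in one stage does not hold: the path runs in two stages through a single transition state, with no minimum between them.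

Do C9-C7 and C9-C3 change together or one after the other? C9-C7 is half changed at 38% of the stretch of the path in which the bonds change; C9-C3 is half changed at 58% of that stretch. The blind forecast that C9-C3 would change before C9-C7 along the path has the numbers leaning against it: they put C9-C7 ahead, though not by enough on every measure for a firm call.

The same two bonds, C9-C7 and C9-C3, once more: 98% into the stretch of the path in which the bonds change, the electronic energy at B3LYP-D3(BJ)/def2-SVP in the gas phase stands at 33.1 kcal/mol below the complex of the two partners; C9-C7 is 1.41 Å long (bond order 1.03), C9-C3 is 1.63 Å long (0.84). At 98% of that stretch the path is not yet at its end: the energy there lies 21.3 kcal/mol above the minimum at the product end of the path. The calculation gives a reaction energy of -54.4 kcal/mol in electronic energy between the minima at the two ends of the path at B3LYP-D3(BJ)/def2-SVP in the gas phase.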